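In the reaction as drawn, `CC[O:6][C:5]1(CCOC)[N:2]=[N:9]1>>CC[O:6][C:5]CCOC.[N:2]#[N:9]`, two groups sit on C5: an ethoxy group, bound through O6, and a chain that ends in a methoxy group. The step drawn here, read from left to right, is a loss of dinitrogen from a diazirine to a carbene. The left side is a single molecule, `CC[O:6][C:5]1(CCOC)[N:2]=[N:9]1`, built on a three-membered ring of one carbon and two nitrogens. Within that ring C5 is bonded to both N2 and N9, and these two nitrogens share a double bond; neither nitrogen carries a further substituent. C5 carries no hydrogen. Two methylene carbons separate C5 from the methoxy oxygen of the chain. The right side holds two molecules. One is the carbene `CC[O:6][C:5]CCOC`, in which C5 has two bonded neighbours, O6 and a methylene carbon of the chain. The other is dinitrogen, `[N:2]#[N:9]`, made of N2 and N9 alone. Two bonds break, C5-N2 and C5-N9. No pair of atoms that is unbonded on the left is bonded on the right. N2-N9 is drawn double in the ring and triple in dinitrogen. Each reaction energy is taken between the separate, relaxed molecules of the two sides; the two levels differ in how the energy is computed, not in the structures: the geometries are those of B3LYP-D3(BJ)/def2-SVP; the comparison is of electronic energies in the gas phase. The reaction energy of this step is 1.3 kcal/mol at M06-2X/def2-TZVP, -0.5 kcal/mol at ωB97M-V/def2-TZVP; the shift is -1.8 kcal/mol; the two levels give the reaction energy opposite signs. For this class (106 counted steps), the same change of level shifts the reaction energy by -2.6 kcal/mol in the median, by -2.9 kcal/mol to -1.8 kcal/mol in eight of ten; this step, one of those counted, lies at the upper end of that span. With a further step of this class in hand, take 2.6 kcal/mol off the value at M06-2X/def2-TZVP, and the result estimates that step's reaction energy at ωB97M-V/def2-TZVP; 0.8 kcal/mol is the margin, that span's farthest reach from its median; the margin tells how well the one level can stand in for the other in this class, not how accurate either is. On this step: 1.3 kcal/mol less 2.6 kcal/mol gives -1.3 kcal/mol; the calculation at ωB97M-V/def2-TZVP has -0.5 kcal/mol; the two values lie 0.8 kcal/mol apart, inside the margin; the rule aside, 1.8 kcal/mol separates the value at M06-2X/def2-TZVP from the value at ωB97M-V/def2-TZVP.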